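`CC(=O)O[CH2:4][C:8]1([S@:7](C)=[O:5])CCC1`

Let us start with what is on the board. C4 carries the ester oxygen and two hydrogens, one of them H4. Its neighbour C8 belongs to a cyclobutane ring and also bears S7, and S7 holds a methyl group and O5. We write the step out: `CC(=O)O[CH2:4][C:8]1([S@:7](C)=[O:5])CCC1>>CC(=O)O[CH:4]=[C:8]1CCC1.C[S:7][OH:5]`. As drawn, from left to right, this step is a sulfoxide syn elimination. Reading across, H4-O5 forms, H4-C4 breaks, C8-S7 breaks, S7-O5 drops to a single bond, and C4-C8 rises to a double bond that stands on the cyclobutane ring.

How high is this climb? From the structures one would expect the flattening of C8 inside so small a ring to push the barrier up. The forecaster reasoned that the oxygen on C4 would pull it down again, and that the quaternary centre at C8 would help C8-S7 to stretch. The forecaster concluded that these influences would largely offset each other. The forecaster judged the whole step to be uphill in electronic energy. It reasoned that the bonds lost would not be repaid by the new pi bond and the weak oxygen-hydrogen bond, and that the ring would add to the cost.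

Before we write any energy on the board, we fix our convention: unless something else is named, barriers are counted from the reactant at its lowest located minimum and given in electronic energy, in the gas phase, at ωB97M-V/def2-TZVP//B3LYP-D3(BJ)/def2-SVP. The calculation gives a barrier of 42.4 kcal/mol in electronic energy above the reactant at its lowest located minimum at ωB97M-V/def2-TZVP//B3LYP-D3(BJ)/def2-SVP in the gas phase. The blind forecast of 30.0 kcal/mol for the barrier in electronic energy above the reactant at its lowest located minimum at ωB97M-V/def2-TZVP//B3LYP-D3(BJ)/def2-SVP in the gas phase proved 12.4 kcal/mol too low.

Now we walk through the kinds of energy, one at a time. With zero-point energy included, we have a barrier of 37.6 kcal/mol in electronic energy with zero-point energy above the reactant at its lowest located minimum at ωB97M-V/def2-TZVP//B3LYP-D3(BJ)/def2-SVP in the gas phase. Enthalpy brings a barrier of 37.8 kcal/mol in enthalpy above the reactant at its lowest located minimum at ωB97M-V/def2-TZVP//B3LYP-D3(BJ)/def2-SVP in the gas phase. The free energy of activation is the free-energy gap between the saddle point and the reactant, the quantity that governs how fast a step goes. With harmonic modes we write down a barrier of 36.7 kcal/mol in free energy (harmonic, 1 atm) above the reactant at its lowest located minimum at ωB97M-V/def2-TZVP//B3LYP-D3(BJ)/def2-SVP in the gas phase. Low modes after Grimme give a barrier of 37.1 kcal/mol in free energy (low modes after Grimme, 1 atm) above the reactant at its lowest located minimum at ωB97M-V/def2-TZVP//B3LYP-D3(BJ)/def2-SVP in the gas phase. Moving that same treatment to the other standard state, we reach a barrier of 37.1 kcal/mol in free energy (low modes after Grimme, 1 M) above the reactant at its lowest located minimum at ωB97M-V/def2-TZVP//B3LYP-D3(BJ)/def2-SVP in the gas phase.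

Now to where the step leads. We find a reaction energy that comes to 4.2 kcal/mol in electronic energy between the minima at the two ends of the path at B3LYP-D3(BJ)/def2-SVP in the gas phase. The step has a reaction energy that comes to 15.1 kcal/mol in electronic energy between the minima at the two ends of the path at ωB97M-V/def2-TZVP//B3LYP-D3(BJ)/def2-SVP in the gas phase. The calculation reports a reaction energy that comes to 23.1 kcal/mol in electronic energy between the separate, relaxed molecules of the two sides at ωB97M-V/def2-TZVP//B3LYP-D3(BJ)/def2-SVP in the gas phase. The blind forecast of 8.0 kcal/mol for the reaction energy in electronic energy between the separate, relaxed molecules of the two sides at ωB97M-V/def2-TZVP//B3LYP-D3(BJ)/def2-SVP in the gas phase proved 15.1 kcal/mol too low.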